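Start with the groups on the reacting atoms, which you can read straight off the drawing: `CC(=O)c1ccc(/[N:4]=[C:1](\C)[N-:7][N+:3]#[C:6]C)cc1>>CC(=O)c1ccc(-[n:4]2[c:6](C)[n:3][n:7][c:1]2C)cc1`. The step drawn here, read from left to right, is a ring closure of an N-imidoyl nitrile imine to a 4H-1,2,4-triazole. What sits on N4? A para-acetylphenyl group, and that nitrogen is tied by a double bond to C1, which carries a methyl group. What sits on C6? Another methyl group, and that carbon is tied by a triple bond to N3, the atom with the formal plus charge. Between C1 and N3 stands N7, the atom with the formal minus charge, joined to C1 by a single bond. The reactant is therefore an open chain of five atoms in the order N4, C1, N7, N3, C6, with the aryl group at one end and the methyl group at the other.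

What must change in the drawing? One new bond, C6-N4, forms, and it joins the two ends of that chain. Which bonds are gone? No pair of bonded atoms comes apart as drawn; the other changes are changes of bond order. C1-N4 drops to a single bond, and N7-C1 rises to a double bond. C6-N3, a triple bond on the left, is a double bond on the right. And the formal charges? The plus on N3 and the minus on N7 are both gone on the product side. The product is a neutral molecule with a new five-membered ring of three nitrogens and two carbons.

The level is B3LYP-D3(BJ)/def2-SVP in the gas phase, for geometries and harmonic frequencies too; throughout this class one molecule becomes another; both reaction energies are differences between the reactant and the product, each at its lowest located minimum, product side less reactant side. For this step the calculation gives a reaction energy of -49.3 kcal/mol in electronic energy and of -47.1 kcal/mol with zero-point energy: its correction is +2.2 kcal/mol. Zero-point energy is what vibrations hold even at absolute zero; no molecule is gained or lost here, so the correction reflects stiffer or softer vibrations, not more or fewer of them. Taking every class together, over 14,077 computed steps in which one molecule becomes another, none larger than 26 non-hydrogen atoms, the correction has a median of 0.0 kcal/mol, and four in five lie between -0.9 kcal/mol and +1.8 kcal/mol; where no class is known, nothing is added to the electronic reaction energy; keep a margin of 1.8 kcal/mol. Counting this class alone, 33 steps give a median correction of +2.3 kcal/mol, four in five between +2.1 kcal/mol and +2.9 kcal/mol; the step told here stands inside that range. The class's rule gives a further step's reaction energy with zero-point energy as its electronic reaction energy plus 2.3 kcal/mol, give or take 0.6 kcal/mol, as far as that range reaches from the median; both margins are on the correction between the two kinds of energy, neither on the level's own error. On this step the coarser rule adds nothing: -49.3 kcal/mol against -47.1 kcal/mol computed, 2.2 kcal/mol apart, outside the coarser rule's margin of 1.8 kcal/mol. Worked with the class's median, -49.3 kcal/mol plus 2.3 kcal/mol comes to -47.0 kcal/mol, 0.1 kcal/mol from the computed -47.1 kcal/mol, inside the class's margin of 0.6 kcal/mol; on this step the class's rule is the closer of the two. With the geometries unchanged, a better level, ωB97M-V/def2-TZVP, gives this step an electronic reaction energy of -56.8 kcal/mol.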